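`C1CC1C1(C2CC2)C[C:1](=[O+:8][O-:3])C1`

Let's start at the board with what the drawing gives us. C1 is a carbon of a cyclobutane ring, flanked by two methylene groups, and the ring carbon across from it carries two cyclopropyl groups. On C1 sit two oxygens in a chain: O8, doubly bonded to C1 and drawn with the positive charge, and the terminal O3, drawn with the negative charge. We write the step out: `C1CC1C1(C2CC2)C[C:1](=[O+:8][O-:3])C1>>C1CC1C1(C2CC2)C[C:1]2(C1)[O:3][O:8]2`.

The step drawn here, read from left to right, is a closure of a carbonyl oxide to a dioxirane.

Reading the two sides, we see that C1-O3 forms. C1-O8 drops to a single bond. A three-membered ring of C1, O3 and O8 closes, with C1 shared by this ring and the cyclobutane ring of the product, and the formal charges are gone. The cyclopropyl groups stand on the same carbon on both sides.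

We have the saddle point and the minima on both sides from optimisations at B3LYP-D3(BJ)/def2-SVP, and every other level here is a single point on those structures. How high is the barrier at each level? What does the reaction energy come to? How far do the barriers at the single points differ from the barrier at the level of the geometry?

To fix our terms, here the level is B3LYP-D3(BJ)/def2-SVP in the gas phase, energies are told in electronic energy and a barrier is measured from the reactant at its lowest located minimum, save where something else is named. For this closure, the calculation finds a 20.2 kcal/mol barrier in electronic energy above the reactant at its lowest located minimum at B3LYP-D3(BJ)/def2-SVP in the gas phase. The first single point swaps the basis set alone and delivers an 18.7 kcal/mol barrier in electronic energy above the reactant at its lowest located minimum at B3LYP-D3(BJ)/6-31G(d)//B3LYP-D3(BJ)/def2-SVP in the gas phase. The second swaps both functional and basis set, and there we have a 20.7 kcal/mol barrier in electronic energy above the reactant at its lowest located minimum at M06-2X/def2-TZVP//B3LYP-D3(BJ)/def2-SVP in the gas phase.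

Now the product end of the path. For the dioxirane, we start from a reaction energy that comes to -21.3 kcal/mol in electronic energy between the reactant and the product, each at its lowest located minimum at B3LYP-D3(BJ)/def2-SVP in the gas phase. The first single point delivers a reaction energy that comes to -22.3 kcal/mol in electronic energy between the reactant and the product, each at its lowest located minimum at B3LYP-D3(BJ)/6-31G(d)//B3LYP-D3(BJ)/def2-SVP in the gas phase. The second brings a reaction energy that comes to -26.2 kcal/mol in electronic energy between the reactant and the product, each at its lowest located minimum at M06-2X/def2-TZVP//B3LYP-D3(BJ)/def2-SVP in the gas phase.

Back to the barrier, with each single point set against the level of the geometry. Taking the first single point, going from B3LYP-D3(BJ)/def2-SVP to B3LYP-D3(BJ)/6-31G(d)//B3LYP-D3(BJ)/def2-SVP, in electronic energy in the gas phase, lowers the barrier, counted from the reactant at its lowest located minimum, by 1.5 kcal/mol. For the second single point, going from B3LYP-D3(BJ)/def2-SVP to M06-2X/def2-TZVP//B3LYP-D3(BJ)/def2-SVP, in electronic energy in the gas phase, moves the barrier, counted from the reactant at its lowest located minimum, by 0.5 kcal/mol: the two values count as about the same.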